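The question is how high the barrier stands on each of the two paths by which `CC(C)/C=[S+]/[O-]` can add across the triple bond of `C#CC`, and how the two transition states compare.

Start from the groups on the reacting atoms. In `CC(C)/[CH:8]=[S+:7]/[O-:5]` the carbon C8 carries an isopropyl group and one hydrogen and is double-bonded to S7, which also holds O5; S7 has a formal positive charge and O5 a formal negative one. In `C[C:1]#[CH:3]` the triple bond joins C1, which bears the methyl group, to C3, which bears one hydrogen. C8 and O5 must each bond to one alkyne carbon, and that can happen in two ways.

On the substituted carbon at carbon path, `CC(C)/[CH:8]=[S+:7]/[O-:5].C[C:1]#[CH:3]>>CC(C)[C@@H:8]1[S:7][O:5][CH:3]=[C:1]1C`, C8-C1 and O5-C3 form. On the substituted carbon at oxygen path, `CC(C)/[CH:8]=[S+:7]/[O-:5].C[C:1]#[CH:3]>>CC(C)[C@H:8]1[S:7][O:5][C:1](C)=[CH:3]1`, C8-C3 and O5-C1 form. Each product, `C[C:1]1=[CH:3][O:5][S:7][C@H:8]1C(C)C` or `C[C:1]1=[CH:3][C@@H:8](C(C)C)[S:7][O:5]1`, has a ring of five atoms: C8, S7, O5 and the two alkyne carbons. On both paths C8-S7 drops to a single bond and C1-C3 drops to a double bond.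

From the structures alone, the forecaster reasoned that the methyl group on C1 would polarise the triple bond and make C3 the better partner for early bond formation. The forecaster argued that electron deficiency developing on C1 would be stabilised by the methyl group. It reasoned that the isopropyl group on C8 should pair with the bare C3 and stay clear of the methyl group. The forecaster expected that the substituted carbon at oxygen path would have the lower barrier. It also guessed how wide the gap between the two barriers would be.

Barriers are counted from the separated molecules; unless something else is named they are given in electronic energy, in the gas phase, at ωB97M-V/def2-TZVP//B3LYP-D3(BJ)/def2-SVP. On the order of the two barriers, the blind forecast that the substituted carbon at oxygen path would have the lower barrier holds: the barrier in electronic energy above the separated molecules at ωB97M-V/def2-TZVP//B3LYP-D3(BJ)/def2-SVP in the gas phase on the substituted carbon at carbon path, 24.5 kcal/mol, is higher than that on the substituted carbon at oxygen path, 20.9 kcal/mol. The blind forecast of 2.5 kcal/mol for the gap by which the substituted carbon at oxygen path would lie below the other, both barriers taken in electronic energy above the separated molecules at ωB97M-V/def2-TZVP//B3LYP-D3(BJ)/def2-SVP in the gas phase, came out 1.1 kcal/mol too small, which counts as a hit.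

Next comes the geometry at each saddle point, where the reacting atoms form a ring of five atoms on both paths. Bond orders are Wiberg bond orders in the IAO basis, at B3LYP-D3(BJ)/def2-SVP. With C8 paired to C1, the optimised structure has lengths of 2.27 Å for C8-C1 and 2.10 Å for O5-C3 at the transition state of the substituted carbon at carbon path. For these two bonds, C8-C1 and O5-C3 are about equally far along at the transition state of the substituted carbon at carbon path. The same saddle point has a synchronicity of 0.93 at the transition state of the substituted carbon at carbon path, and on average the two forming bonds stand at 31% of their change in bond order at the transition state of the substituted carbon at carbon path.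

With C8 paired to C3, the computed structure has lengths of 2.13 Å for C8-C3 and 2.31 Å for O5-C1 at the transition state of the substituted carbon at oxygen path. This saddle point comes with a synchronicity of 0.74 at the transition state of the substituted carbon at oxygen path, and on average the two forming bonds stand at 30% of their change in bond order at the transition state of the substituted carbon at oxygen path. The transition state is early in both paths.

Now the two barriers side by side: the barrier in electronic energy above the separated molecules at ωB97M-V/def2-TZVP//B3LYP-D3(BJ)/def2-SVP in the gas phase of the substituted carbon at carbon path lies 3.6 kcal/mol above that of the substituted carbon at oxygen path. The substituted carbon at oxygen path is favoured over the substituted carbon at carbon path, of the paths computed.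

How do the two transition states compare? For the progress of the forming bonds, the mean share of their change in bond order that the two forming bonds have made at the transition state of the substituted carbon at oxygen path, 30%, and that at the transition state of the substituted carbon at carbon path, 31%, are about the same. For the balance between those bonds, the synchronicity at the transition state of the substituted carbon at carbon path, 0.93, is larger than that at the transition state of the substituted carbon at oxygen path, 0.74. On the side of the products, the reaction energy in electronic energy between the separate, relaxed molecules of the two sides at ωB97M-V/def2-TZVP//B3LYP-D3(BJ)/def2-SVP in the gas phase on the substituted carbon at oxygen path, -54.2 kcal/mol, is lower than that on the substituted carbon at carbon path, -50.9 kcal/mol. The barrier in electronic energy above the separated molecules at B3LYP-D3(BJ)/def2-SVP in the gas phase on the substituted carbon at carbon path, 13.8 kcal/mol, is higher than that on the substituted carbon at oxygen path, 10.7 kcal/mol.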